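The bonds to be made and broken stand in the reaction as drawn: `COC(=O)[C@@:8]12[C@H](C(F)(F)F)C[C@@H:6]([CH:3]=[CH:1]1)[O:7][C:5]2=O>>COC(=O)[C:8]1=[CH:1][CH:3]=[CH:6]C[C@H]1C(F)(F)F.O=[C:5]=[O:7]`.

The step drawn here, read from left to right, is a retro-Diels-Alder loss of carbon dioxide from the bicyclic adduct of a 2-pyrone and an alkene.

Which bonds are gone on the product side? C8-C5 breaks and C6-O7 breaks. Which are new? No pair of labelled atoms that is bonded on the product side is unbonded on the reactant side.

What does the reactant look like around those atoms? C8 and C6 are its two bridgeheads, joined by three bridges of two atoms each. One bridge is C1 and C3, linked by a carbon-carbon double bond, with C1 bonded to C8 and C3 bonded to C6. The second is the ester link: the carbonyl carbon C5 is bonded to C8, and the ring oxygen O7 is bonded to C6. The third runs from C6 through a methylene carbon to a carbon that bears the trifluoromethyl group and is bonded to C8.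

What else sits at the reacting atoms? C8 carries a methyl ester group, C6 carries one hydrogen, and C1 and C3 carry one hydrogen each. C5 carries its carbonyl oxygen.

What are the two molecules on the product side? C5, O7 and the carbonyl oxygen make up carbon dioxide, and O7-C5 rises to a double bond. The other product is a ring of six carbons: C8, C1, C3, C6, the methylene carbon and the trifluoromethyl-bearing carbon. In it, C8-C1 rises to a double bond, C3-C6 rises to a double bond, and C1-C3 drops to a single bond.

Each reaction energy is taken between the separate, relaxed molecules of the two sides; the comparison is of electronic energies in the gas phase; only the level of the energy changes: the geometries are those of B3LYP-D3(BJ)/def2-SVP.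

This step's reaction energy reads -20.2 kcal/mol at B3LYP/def2-SVP and -13.1 kcal/mol at B3LYP-D3(BJ)/def2-SVP: a shift of +7.1 kcal/mol.

Over 384 counted steps of this class, the median shift is +6.2 kcal/mol, with eight of ten between +5.5 kcal/mol and +7.2 kcal/mol; this step, one of those counted, lies inside that span.

On a further step of the class, the reaction energy at B3LYP-D3(BJ)/def2-SVP is estimated as the one at B3LYP/def2-SVP plus 6.2 kcal/mol, give or take 1.0 kcal/mol, as far as that span reaches from the median; such a margin covers the move from one level to the other and says nothing of the error left at the second.

Applied to this step, the rule turns -20.2 kcal/mol into -14.0 kcal/mol (plus 6.2 kcal/mol), against -13.1 kcal/mol at B3LYP-D3(BJ)/def2-SVP; 0.9 kcal/mol apart, inside the margin.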